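`Clc1ccc([C:10]2=[C:9](Cl)[C:2](=[O:7])[C:3](=[O:6])[O:5]2)cc1`

Start with what hangs on the ring. The molecule is built on a five-membered ring that runs O5, C3, C2, C9, C10 and back to O5. C3 bears the carbonyl oxygen O6, C2 bears the carbonyl oxygen O7, and those two carbons are bonded to each other. C9 carries a chlorine, and C10 carries a para-chlorophenyl ring.

The step as drawn is `Clc1ccc([C:10]2=[C:9](Cl)[C:2](=[O:7])[C:3](=[O:6])[O:5]2)cc1>>[O+:6]#[C-:3].Clc1ccc([C:10](=[O:5])[C:9](Cl)=[C:2]=[O:7])cc1`.

The step drawn here, read from left to right, is a loss of carbon monoxide from a furan-2,3-dione to an alpha-oxoketene.

Two bonds break, O5-C3 and C3-C2, and C3 leaves with O6 as carbon monoxide. C2 keeps O7 in the ketene, and O5 stays on C10 as a ketone oxygen, while C9-C10 drops to a single bond, C2-C9 rises to a double bond and C3-O6 to a triple bond.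

The forecaster reasoned that a bond joining two adjacent carbonyl carbons should be weak. It thought the leaving fragment would be held weakly. It expected O5 to gain from the change by ending up as a true carbonyl oxygen. The chlorine on C9 was thought to steady the new ketene carbon by induction, which is probably mistaken, since electronegative substituents such as chlorine are known to destabilise ketenes. The forecaster guessed a barrier height from these points. For the overall energy, the forecaster reasoned that two sigma bonds would go and that a strong triple bond and a cumulated ketene would come in their place. It expected the products to lie above the reactant in electronic energy.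

What follows is electronic energy at ωB97M-V/def2-TZVP on geometries from B3LYP-D3(BJ)/def2-SVP in the gas phase wherever nothing else is named, with each barrier counted from the reactant at its lowest located minimum. For the climb to the saddle point, the calculation finds a 32.9 kcal/mol barrier in electronic energy above the reactant at its lowest located minimum at ωB97M-V/def2-TZVP//B3LYP-D3(BJ)/def2-SVP in the gas phase. The blind forecast of 31.0 kcal/mol for the barrier in electronic energy above the reactant at its lowest located minimum at ωB97M-V/def2-TZVP//B3LYP-D3(BJ)/def2-SVP in the gas phase came out 1.9 kcal/mol too low, which counts as a hit.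

A chemist at the bench thinks in more than bare electronic energy, so take the other kinds in turn. Zero-point energy comes in next, and the step shows a 29.9 kcal/mol barrier in electronic energy with zero-point energy above the reactant at its lowest located minimum at ωB97M-V/def2-TZVP//B3LYP-D3(BJ)/def2-SVP in the gas phase. Enthalpy is the following kind, with a 30.7 kcal/mol barrier in enthalpy above the reactant at its lowest located minimum at ωB97M-V/def2-TZVP//B3LYP-D3(BJ)/def2-SVP in the gas phase. Free energy brings a 28.7 kcal/mol barrier in free energy (harmonic, 1 atm) above the reactant at its lowest located minimum at ωB97M-V/def2-TZVP//B3LYP-D3(BJ)/def2-SVP in the gas phase.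

The treatment of low modes after Grimme gives each vibration an entropy between that of a harmonic oscillator and that of a free rotor, closer to the rotor the softer the vibration, while zero-point energy and enthalpy stay harmonic. That treatment yields a 29.1 kcal/mol barrier in free energy (low modes after Grimme, 1 atm) above the reactant at its lowest located minimum at ωB97M-V/def2-TZVP//B3LYP-D3(BJ)/def2-SVP in the gas phase. The standard state comes next, and the harmonic treatment shows a 28.7 kcal/mol barrier in free energy (harmonic, 1 M) above the reactant at its lowest located minimum at ωB97M-V/def2-TZVP//B3LYP-D3(BJ)/def2-SVP in the gas phase. The Grimme treatment on that same standard state shows a 29.1 kcal/mol barrier in free energy (low modes after Grimme, 1 M) above the reactant at its lowest located minimum at ωB97M-V/def2-TZVP//B3LYP-D3(BJ)/def2-SVP in the gas phase.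

Now keep the geometries and change the method. On the geometries optimised at B3LYP-D3(BJ)/def2-SVP, the saddle point's and those of the minima on both sides, the barrier in electronic energy above the reactant at its lowest located minimum in the gas phase comes to 35.3 kcal/mol at B3LYP-D3(BJ)/def2-SVP, 33.1 kcal/mol at M06-2X/6-311+G(d,p), 34.7 kcal/mol at M06-2X/def2-TZVP, 39.1 kcal/mol at ωB97X-D/def2-SVP and 32.9 kcal/mol at ωB97M-V/def2-TZVP. Three of those numbers also come as shifts from the first one. Set against B3LYP-D3(BJ)/def2-SVP, M06-2X/6-311+G(d,p)//B3LYP-D3(BJ)/def2-SVP lowers the barrier, counted from the reactant at its lowest located minimum, by 2.2 kcal/mol, both in electronic energy in the gas phase. Likewise, set against B3LYP-D3(BJ)/def2-SVP, M06-2X/def2-TZVP//B3LYP-D3(BJ)/def2-SVP moves the barrier, counted from the reactant at its lowest located minimum, by 0.6 kcal/mol, which counts as about the same, both in electronic energy in the gas phase. Last of the three, set against B3LYP-D3(BJ)/def2-SVP, ωB97X-D/def2-SVP//B3LYP-D3(BJ)/def2-SVP raises the barrier, counted from the reactant at its lowest located minimum, by 3.8 kcal/mol, both in electronic energy in the gas phase.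

That leaves where the step ends up. The path ends with an 18.3 kcal/mol reaction energy in electronic energy between the minima at the two ends of the path at ωB97M-V/def2-TZVP//B3LYP-D3(BJ)/def2-SVP in the gas phase. The path also shows a 25.9 kcal/mol reaction energy in electronic energy between the minima at the two ends of the path at B3LYP-D3(BJ)/def2-SVP in the gas phase. The step carries a 20.4 kcal/mol reaction energy in electronic energy between the separate, relaxed molecules of the two sides at ωB97M-V/def2-TZVP//B3LYP-D3(BJ)/def2-SVP in the gas phase. The blind forecast of 6.0 kcal/mol for the reaction energy in electronic energy between the separate, relaxed molecules of the two sides at ωB97M-V/def2-TZVP//B3LYP-D3(BJ)/def2-SVP in the gas phase came out 14.4 kcal/mol too low.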